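`[CH2:3]=[N+:5]=[N-:4].C[Si](C)(C)/[CH:6]=[CH:1]/C>>C[Si](C)(C)[C@@H:6]1[CH2:3][N:5]=[N:4][C@H:1]1C`

`[CH2:3]=[N+:5]=[N-:4].C/[CH:6]=[CH:1]/C>>C[C@H:6]1[CH2:3][N:5]=[N:4][C@@H:1]1C`

Read from left to right, both reactions drawn here are of one class: each is a 1,3-dipolar cycloaddition of a diazo compound to an alkene.

Same in both, so noting it once: the dipole is diazomethane, with its carbon C3 joined to the central nitrogen N5 and N4 as the terminal nitrogen. The other partner is an alkene drawn trans, its double bond running between C6 and C1, and C1 carries a methyl group in both reactions. Two bonds form: C3-C6 and N4-C1. Nothing breaks outright. C3-N5 drops to a single bond, and C6-C1 drops to a single bond.

The one change between the reactions is the group on C6. The trimethylsilyl member has a trimethylsilyl group there, attached through its silicon. The methyl member has a methyl group there, and its alkene carries one methyl group on each of C6 and C1. This group sits directly on a reacting atom: C6 is the carbon that takes the new bond to C3.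

Each product is a five-membered ring, going round C1, C6, C3, N5, N4 and back to C1. It has a double bond between N4 and N5, a ring methylene at C3, the methyl group on C1 and the varied group on C6.

All barriers here come from one level, B3LYP-D3(BJ)/def2-SVP, in the gas phase; either member's barrier starts from the separated molecules; each structure is optimised at B3LYP-D3(BJ)/def2-SVP, and the harmonic frequencies are computed on it at the same level; no lower barrier is named where the two lie within 1.0 kcal/mol; a zero-point-corrected energy holds the electronic energy and the zero-point energy of the harmonic vibrations.

For the trimethylsilyl member the barrier in electronic energy is 12.0 kcal/mol, for the methyl member it is 15.4 kcal/mol; between the two lies a gap of 3.4 kcal/mol, the trimethylsilyl member being the lower.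

In the zero-point-corrected energy the barrier is 13.9 kcal/mol for the trimethylsilyl member and 17.3 kcal/mol for the methyl member: the trimethylsilyl member has the lower one, by 3.4 kcal/mol.

The trimethylsilyl member's barrier moves by +1.9 kcal/mol from electronic energy to the zero-point-corrected energy, the methyl member's by +1.9 kcal/mol: taken as the methyl member's barrier less the trimethylsilyl member's, the gap is +3.4 kcal/mol before the change and after, no move to the tenth.

For the 122 pairs counted in this class, which 139 reactions make up, by size, the median move is 1.9 kcal/mol for a barrier and 0.2 kcal/mol for a gap, and eight gaps of ten move by 0.3 kcal/mol or less; of the 102 pairs whose gap is called in electronic energy, the order is kept in the zero-point-corrected energy by 102, turned round by none and too close to call for none; this pair is one of those counted.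

For a further pair of this class, the gap in the zero-point-corrected energy is usually found within 0.3 kcal/mol of the gap in electronic energy; against a gap's 0.2 kcal/mol, a barrier's own median move is 1.9 kcal/mol: twice as much or more; none of these numbers says how accurate the harmonic treatment is.

With 0.0 kcal/mol, the move of this pair's gap lies within the 0.3 kcal/mol that eight of ten keep; and the order stands: the lower barrier is the trimethylsilyl member's in electronic energy and in the zero-point-corrected energy.

How often such an estimate holds was counted on some computed cases of the class; for further cases it may hold less often.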